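In `C[Se@@:3](=[O:4])[CH2:2]/[CH:8]=[CH:7]/C1CCC1>>C[Se:3][O:4][C@@H:7](C1CCC1)[CH:8]=[CH2:2]`, the bond to be made is C7-O4 and the bond to be broken is C2-Se3. As drawn, from left to right, this step is a [2,3]-sigmatropic rearrangement of an allylic sulfoxide or selenoxide (the Mislow-Evans type). The reactant is a neutral selenoxide. Its selenium atom, Se3, carries a methyl group, the oxygen O4 through a double bond, and the methylene carbon C2, and it is drawn as a stereocentre with a defined configuration. C2 joins selenium to the alkene C8=C7, which is drawn trans: C2 on C8 and the ring on C7 stand on opposite sides of the double bond. Each alkene carbon bears one hydrogen. The substituent on C7 is a cyclobutane ring, a four-membered ring of carbon atoms. In the reactant, O4 and C7 are linked through the chain of Se3, C2 and C8, and O4 has no direct bond to carbon. The carbon that O4 must bond to is thus the alkene carbon that is not attached to C2. C7-O4 forms and C2-Se3 breaks. In the same step, C8-C2 rises to a double bond, C7-C8 drops to a single bond, and Se3-O4 drops to a single bond. At the saddle point, the reacting atoms Se3, O4, C7, C8 and C2 form a ring of five atoms. The methyl group and the cyclobutane ring undergo no bond change. The product `[CH2:2]=[CH:8][C@@H:7]([O:4][Se:3]C)C1CCC1` is an allylic selenenate ester. New in it is the link from C7 through O4 to selenium. C7 is now a stereocentre bearing oxygen, and C2 is now the methylene end of a terminal vinyl group. Se3 now has two bonds, one to the methyl group and one to O4. The geometries come from B3LYP-D3(BJ)/def2-SVP; the barriers, electronic energies in the gas phase, count from the reactant at its lowest located minimum. Between B3LYP/def2-SVP and B3LYP-D3(BJ)/def2-SVP this step's barrier moves by -0.8 kcal/mol: from 8.5 kcal/mol to 7.7 kcal/mol. That move has a median of -0.8 kcal/mol in its class (99 steps computed alike) and runs from -1.5 kcal/mol to +0.1 kcal/mol in eight of ten: this step lies inside that span. In eight of ten or more of these steps the class's median, added to the barrier at B3LYP/def2-SVP, gave the barrier at B3LYP-D3(BJ)/def2-SVP to within 0.9 kcal/mol: on a next step of the class computed alike allow for that much. On this step itself 8.5 kcal/mol with the median added gives 7.7 kcal/mol, 0.0 kcal/mol from the 7.7 kcal/mol at B3LYP-D3(BJ)/def2-SVP: within that allowance; taken as it is, the barrier at B3LYP/def2-SVP misses that at B3LYP-D3(BJ)/def2-SVP by 0.8 kcal/mol; this step is one of the 99 steps counted.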